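`C/[N:4]=[N+:1](\C)[N-:6]C(=O)C(F)(F)F.C/[CH:7]=[CH:9]/CC#N`

The dipole in both reactions is `C/[N:4]=[N+:1](\C)[N-:6]C(=O)C(F)(F)F`, a chain of three nitrogens. N1 carries a formal positive charge and a methyl group, N4 carries a methyl group, and N6, the formally negative end, carries a trifluoroacetyl group. The partner is a trans alkene whose two carbons are C7 and C9, and C7 bears a methyl group in both members. The one change sits on C9: in the cyanomethyl member, `C/[CH:7]=[CH:9]/CC#N`, C9 bears a cyanomethyl group, and in the methyl member, `C/[CH:7]=[CH:9]/C`, it bears a methyl group. C9 is itself a reacting atom: N6-C9 forms at this carbon, and N4-C7 forms in the same step at the other alkene carbon. The cyano group is separated from C9 by a methylene.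

From these structures the forecaster reasoned that the trifluoroacetyl group would pull electron density out of the dipole and that the alkene would supply electrons in the transition state. Anything that weakened the alkene as a donor should raise the barrier. The forecaster expected the cyano group to pull inductively on C9 and so to weaken the double bond as a donor. The forecaster judged that the intervening methylene would attenuate this pull. The forecaster concluded that the methyl member would have the slightly lower barrier.

Barriers are counted from the separated molecules; unless something else is named they are given in electronic energy, in the gas phase, at ωB97M-V/def2-TZVP//B3LYP-D3(BJ)/def2-SVP. The blind forecast that the methyl member would have the lower barrier does not hold: the barrier in electronic energy above the separated molecules at ωB97M-V/def2-TZVP//B3LYP-D3(BJ)/def2-SVP in the gas phase for the methyl member, 11.3 kcal/mol, is higher than that for the cyanomethyl member, 9.0 kcal/mol. The size of the gap is a separate matter: the blind forecast of 1.2 kcal/mol for the gap by which the methyl member would lie below the other, both barriers taken in electronic energy above the separated molecules at ωB97M-V/def2-TZVP//B3LYP-D3(BJ)/def2-SVP in the gas phase, came out 3.5 kcal/mol too large. From one member to the other, the barrier in electronic energy above the separated molecules at ωB97M-V/def2-TZVP//B3LYP-D3(BJ)/def2-SVP in the gas phase of the cyanomethyl member lies 2.3 kcal/mol below that of the methyl member.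

The transition states come next. In each, the reacting atoms N4, N1, N6, C9 and C7 form a ring of five atoms. The group that was changed stands on C9. The bonds to ask about are N6-C9, at the carbon that carries this group, and then N4-C7, at the other alkene carbon. The charges on their four end atoms and the evenness of the bond changes come with that question. The bond orders are of Wiberg's kind, in the IAO basis and the charges are IAO charges, at B3LYP-D3(BJ)/def2-SVP. For these quantities, the two members are about the same in the mean share of their change in bond order that the two forming bonds have made, the charge on N4, the charge on N6, the charge on C7, the charge on C9 and the synchronicity, all at the transition state.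

Each member ends in a saturated five-membered ring, drawn as `C[C@@H]1[C@@H](CC#N)N(C(=O)C(F)(F)F)N(C)N1C` for the cyanomethyl member and as `C[C@@H]1[C@@H](C)N(C(=O)C(F)(F)F)N(C)N1C` for the methyl member. At this end of the step, the reaction energy in electronic energy between the separate, relaxed molecules of the two sides at ωB97M-V/def2-TZVP//B3LYP-D3(BJ)/def2-SVP in the gas phase for the cyanomethyl member, -49.7 kcal/mol, is lower than that for the methyl member, -46.0 kcal/mol. Finally, the barrier in electronic energy above the separated molecules at B3LYP-D3(BJ)/def2-SVP in the gas phase for the cyanomethyl member, 0.9 kcal/mol, is lower than that for the methyl member, 3.9 kcal/mol.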